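The bonds to make and break, read off `O=[c:2]1[o:4][n:9][c:3](-[c:1]2ccc(-c3c(F)c(F)c(F)c(F)c3F)nc2)[o:6]1>>O=[C:2]=[O:4].Fc1c(F)c(F)c(-c2cc[c:1]([N:9]=[C:3]=[O:6])cn2)c(F)c1F`: C1-N9 forms, while C1-C3, N9-O4 and C2-O6 break. Notes on the reactant: it is a single molecule, a chain of three rings linked by single bonds. The reacting ring has five atoms, running C2, O4, N9, C3, O6 and back to C2. C2 is a carbonyl carbon with both ring oxygens on it, O4 and O6. N9 stands between O4 and C3 and has a double bond to C3. C3 is the ring carbon with the substituent: it holds O6, N9 and C1. C1 belongs to a pyridine ring, at position three counted from the ring nitrogen. Hydrogens stand on both ring carbons next to C1. The carbon para to C1, next to the pyridine nitrogen, carries a pentafluorophenyl group. Two molecules come out of the step. C2 leaves with O4 and its carbonyl oxygen as carbon dioxide, and O4-C2 rises to a double bond. The other product is an isocyanate: C1 now bears N9, and C3-O6 rises to a double bond, with C3 bearing N9 and O6 alone.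

For this reaction's class there is a card (the numbers of one class's reactions, counted together), made from 50 reactions that we computed ourselves; as drawn, each is a loss of carbon dioxide from a dioxazolone to an isocyanate (the Lossen type); all of them start from a 1,4,2-dioxazol-5-one whose position 3 bears a pyridin-3-yl ring with a group at its own position 6. Energies are electronic energies at ωB97M-V/def2-TZVP//B3LYP-D3(BJ)/def2-SVP in the gas phase; a barrier counts from the minimum at the reactant end of the path. Half of the card's barriers lie under 44.5 kcal/mol, half over it; the middle eight tenths reach from 44.1 kcal/mol to 45.0 kcal/mol. Tried on its own members, each left out in turn, the median of the others misses the calculated barrier by 0.3 kcal/mol on the mean; 100% of these estimates lie within two kcal/mol. For this reaction, left out of the count, the card says 44.5 kcal/mol. This reaction's calculated barrier is 45.0 kcal/mol. Against the card's middle eight tenths this barrier lies at the span's upper edge, within 0.1 kcal/mol of that end. At 0.5 kcal/mol too low, the estimate's miss is larger than the card's mean error of 0.3 kcal/mol. At the saddle point, C1-N9 spans 2.13 Å to 2.16 Å over the card's middle eight tenths, is estimated at 2.15 Å and calculated at 2.16 Å; C1-C3 spans 1.52 Å to 1.53 Å over the card's middle eight tenths, is estimated at 1.52 Å and calculated at 1.53 Å; N9-O4 spans 1.91 Å to 1.95 Å over the card's middle eight tenths, is estimated at 1.93 Å and calculated at 1.91 Å; C2-O6 spans 2.06 Å to 2.20 Å over the card's middle eight tenths, is estimated at 2.13 Å and calculated at 2.19 Å.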